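Which atoms make up the ring in which the bonds change? The reaction is `CO[B:4](OC)[CH2:9]/[CH:5]=[CH:2]/Cl.c1csc([CH:3]=[O:6])c1>>CO[B:4](OC)[O:6][C@H:3](c1cccs1)[C@H:2](Cl)[CH:5]=[CH2:9]`, and at its transition state the six reacting atoms B4, O6, C3, C2, C5 and C9 form a ring, a chair, linked round in that sequence.

What does each molecule bring to that ring? On the left, boron B4 carries two methoxy groups and the methylene carbon C9. C9 is joined to C5, C5 is double-bonded to C2, and C2 bears the chlorine. The other molecule is an aldehyde: C3 is double-bonded to O6 and bears a thiophene ring, attached through the carbon next to sulfur.

What has changed on the right side of the arrow? B4 now carries three oxygens: the two methoxy oxygens and O6. Two new bonds appear, one from carbon to carbon between C2 and C3, one from boron to oxygen between B4 and O6. C9 carries no boron. The double bond of the chain now stands between C5 and C9 in place of C2 and C5, and the chain ends in a vinyl group. C3 bears O6, hydrogen, the thiophene ring and C2, while C2 bears chlorine, hydrogen, C3 and C5. Both C2 and C3 are stereocentres as drawn.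

How high is this saddle point? Each number in a solvent rests on single points at the gas-phase geometries, in electronic energy at B3LYP-D3(BJ)/def2-SVP, and is set against the gas phase; the barrier is counted from the complex of the two partners; up to 0.5 kcal/mol counts as about the same. The calculation gives this step a barrier of 15.0 kcal/mol in the gas phase.

For acetonitrile, the conductor-like model raises the barrier by 0.5 kcal/mol; SMD lowers it by 0.1 kcal/mol: both count as about the same as in the gas phase. For toluene, the conductor-like model raises the barrier by 0.3 kcal/mol; SMD leaves it unchanged to the tenth of a kcal/mol: both count as about the same as in the gas phase. Between the two solvents in the conductor-like model the barrier differs by 0.2 kcal/mol, which counts as about the same.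

One question remains, on the atoms of the step themselves. The charges are IAO charges. The labelled atoms as drawn are boron B4, the aldehyde carbon C3 with its oxygen O6, and the three chain carbons C9, C5 and C2: C2-C3 forms, B4-O6 forms, C9-B4 breaks, C5-C9 rises to a double bond, C2-C5 drops to a single bond, and O6-C3 drops to a single bond. The labelled atoms bear 0.25 e less charge, whatever its sign, at the transition state than at the reactant end of the path. Of every 100 steps computed alike whose labelled atoms bear over 0.10 e less charge, signs aside, at the transition state, acetonitrile in the conductor-like model lowers the barrier in 31, leaves it about the same in 37 and raises it in 32: this step is one of the 37 with about the same barrier; in SMD acetonitrile leaves this step's barrier about the same.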